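How high is the barrier when this ring begins to move? The drawing is `c1ccccc1[CH:7](c1ccccc1)[C@@H:9]1[CH2:1][C@@H:4]([NH:5]Cc2ccc(cc2)OC)[C@H:2]([OH:6])[CH2:8][O:3]1`. What happens here is a tetrahydropyran ring passing out of its chair. The moving part is the ring C1-C9-O3-C8-C2-C4, which carries a diphenylmethyl group on C9, a hydroxyl on C2 and, on C4, the amine N5 with its methoxybenzyl group. C7 on C9 is equatorial, O6 on C2 is axial and N5 on C4 is axial in the starting chair. The origin of both geometries and energies is OrbMol v2 (a neural network potential).

The forecast took the starting chair as somewhat strained: the hydroxyl and the amine pointed to opposite faces, which kept the hydroxyl from donating to N5, and the benzylic arm on N5 sat over the axial hydrogens beneath it. It used the ordinary cost of reaching a twist-boat in a ring with a single oxygen as its baseline, trimmed a little because O3 has fewer eclipsing partners. The twist was then expected to close the O6-C2-C4-N5 dihedral towards gauche, letting the hydroxyl form a genuine hydrogen bond to N5 and relieving the contacts at C4. That repayment led the forecaster to place the twist-boat only a little above the start, with the diphenylmethyl group staying pseudo-equatorial at little penalty. The barrier was judged to gain less, since the hydrogen bond would form late and eclipsing around C2-C4 with both polar substituents would peak at the top. It was therefore put only slightly below the usual value for such a ring.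

The calculation then follows this ring along a single step. The measure is gas-phase electronic energy, from the starting form, where nothing else is named. The path passes a saddle point 12.1 kcal/mol above the start in electronic energy, and the same step carries a barrier of 12.7 kcal/mol in free energy at 298 K, low modes after Grimme. The path was traced from one initial conformer. A chair stands at the start and a twist-boat at the end. The total pucker of the ring reads 0.60 Å at the top, against 0.59 Å in the chair and 0.77 Å in the twist-boat. Counted from the start, the final form is 6.5 kcal/mol higher in electronic energy. The free energy of the step at 298 K comes to 6.2 kcal/mol. The profile also gives 5.6 kcal/mol in electronic energy for the reverse step. The potential approximates ωB97M-V in def2-TZVPD. For the barrier in electronic energy the forecast stood at 9.0 kcal/mol, 3.1 kcal/mol too low. The guess for the end minus the start in electronic energy, 3.0 kcal/mol, proved 3.5 kcal/mol too low. A chair with an axial group need not be the lower of the ring's two chairs. The step ends short of the inverted chair, which was not computed.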